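`Cl[C:5]#[N+:1][O-:8].C=CC(=O)[CH:3]=[CH2:9]`

Let us put the bonds on the board. C5-C3 forms and O8-C9 forms; those are the two new bonds. Beside them, C5-N1 drops to a double bond and C3-C9 drops to a single bond, as the drawings show.

Now the molecules. One partner is `Cl[C:5]#[N+:1][O-:8]`: a chlorine on C5, then C5, N1 and O8 in a row, with the formal positive charge on N1 and the formal negative charge on O8. The other is `C=CC(=O)[CH:3]=[CH2:9]`, a ketone with a vinyl group on either side of the carbonyl carbon. C3 is the vinyl carbon next to the carbonyl group, and C9 is the methylene end of the same vinyl group. The second vinyl group takes no part in the bond changes. The product is `C=CC(=O)[C@H:3]1[C:5](Cl)=[N:1][O:8][CH2:9]1`, a ring of five atoms in which C3 carries the acyl group and sits next to the chlorine-bearing C5, while C9 is bonded to O8.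

At the saddle point the reacting atoms C5, N1, O8, C9 and C3 form a ring of five atoms, and the ketone's carbonyl group is s-cis to the reacting C3-C9 double bond.

What do we want to know? How high is the climb? Where on the way does the transition state lie? Does the path run in one go or does it pause? And how do the two new bonds stand relative to each other at the top?

We need two conventions on the board. On bonding, bond orders are Wiberg bond orders in the IAO basis. On energy, barriers are counted from the complex of the two partners; unless something else is named they are given in electronic energy, in the gas phase, at B3LYP-D3(BJ)/def2-SVP.

We walk from the reactant end and look at the two gaps that have to close, from the chlorine-bearing carbon to the carbon beside the carbonyl group, and from the oxygen to the methylene end. In the calculation, at 25% of the stretch of the path in which the bonds change the electronic energy at B3LYP-D3(BJ)/def2-SVP in the gas phase is 8.6 kcal/mol above the complex of the two partners, with C5-C3 at 2.43 Å (bond order 0.15), O8-C9 at 2.35 Å (0.17).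

Where is the top from here? We find that the transition state lies at 33% of the stretch of the path in which the bonds change, and judged by how far the bond changes have come, the transition state is early. The height of that top comes out as a 9.1 kcal/mol barrier in electronic energy above the complex of the two partners at B3LYP-D3(BJ)/def2-SVP in the gas phase. On the same geometries the second method yields an 11.6 kcal/mol barrier in electronic energy above the complex of the two partners at ωB97M-V/def2-TZVP//B3LYP-D3(BJ)/def2-SVP in the gas phase.

Which of the two new bonds has come further at that top? By the computed bond orders, O8-C9 and C5-C3 are about equally far along at the transition state. And is there any pause on the way? As for the profile, the path has a single stage.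

We can also ask where each new bond passes its midpoint. Along the computed path C5-C3 is half changed at 54% of the stretch of the path in which the bonds change, and O8-C9 is half changed at 53% of that stretch.

Past those midpoints we look at the same two distances once again, and at the energy relative to our zero. On the product side, at 76% of the stretch of the path in which the bonds change the electronic energy at B3LYP-D3(BJ)/def2-SVP in the gas phase is 12.8 kcal/mol below the complex of the two partners, with C5-C3 at 1.85 Å (bond order 0.75), O8-C9 at 1.83 Å (0.71).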